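The forecaster could see the two drawn structures, the product, and the bonds that change; it could see no energy, no length and no bond order from the calculation. The reaction is `C[CH:3]=[N+:4]=[N-:7].CS[CH:2]=[CH2:5]>>CS[C@@H:2]1[N:7]=[N:4][C@H:3](C)[CH2:5]1`, and partner A is `C[CH:3]=[N+:4]=[N-:7]`, which bears C3, N4 and N7, and partner B is `[CH2:5]=[CH:2]SC`, which bears C2 and C5. Read from the drawings, C3 carries a methyl group and sits at one end of a chain of three atoms whose other end is N7, with N4 between them. In the other molecule C2 carries the methylthio group and C5 is a methylene end. Two new bonds are needed: C3-C5 forms and N7-C2 forms, so the five atoms C3, N4, N7, C2 and C5 close a ring.

The forecaster reasoned that the carbon-carbon bond would be the stronger of the two new bonds and would join two atoms of like electronegativity. It expected the carbon-nitrogen bond to the sulfur-bearing carbon to be the longer one at the saddle point. The forecaster judged that both distances should still stand above their final values, and it concluded that the transition state would be early. For the barrier, the forecaster thought that the diazo partner should be a reactive one. It expected the sulfur lone pair to help somewhat, and it reasoned that the lack of a strong acceptor on the alkene should keep that help limited. The forecaster assumed that the methyl group on the diazo carbon would add a small cost.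

The geometry comes next. The calculation gives 2.18 Å for C3-C5 and 2.41 Å for N7-C2 at the transition state. For reference, the finished ring has C3-C5 at 1.54 Å at the product end of the path and N7-C2 at 1.49 Å. A word on definitions is needed here: by bond order is meant the Wiberg bond order in the IAO basis, by charge the IAO charge, at B3LYP-D3(BJ)/def2-SVP. On that measure, C3-C5 has covered 37% of the way to its product bond order at the transition state, and N7-C2 has covered 27% of the way to its product bond order. The calculation also gives a synchronicity of 0.83 at the transition state, and along the path the bonds change in one stage. The bonds drawn as multiple in the starting structures respond as well: C3-N4 and C5-C2 go from double to single, and the calculation finds a C5-C2 bond order of 1.58 at the transition state and an N4-N7 bond order of 2.26, though N4-N7 is drawn double on both sides.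

The frontier orbitals of the separate molecules were outside the forecaster's view. According to the calculation, the gap from the HOMO of partner B to the LUMO of partner A at B3LYP-D3(BJ)/def2-SVP, 4.6 eV, is smaller than the gap from the HOMO of partner A to the LUMO of partner B at B3LYP-D3(BJ)/def2-SVP, 5.8 eV.

Now the question is how high the saddle point lies. The convention is this: unless something else is named, an energy here is an electronic energy at ωB97M-V/def2-TZVP on geometries from B3LYP-D3(BJ)/def2-SVP in the gas phase, and a barrier is counted from the complex of the two partners. The calculation gives a 17.2 kcal/mol barrier in electronic energy above the complex of the two partners at ωB97M-V/def2-TZVP//B3LYP-D3(BJ)/def2-SVP in the gas phase. Closing the ring comes with a reaction energy of -37.6 kcal/mol in electronic energy between the minima at the two ends of the path at ωB97M-V/def2-TZVP//B3LYP-D3(BJ)/def2-SVP in the gas phase.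

The guesses can now be taken one at a time. On the carbon-carbon distance, the blind forecast of 2.22 Å for C3-C5 at the transition state came out 0.04 Å too long, which counts as a hit. On the carbon-nitrogen distance, the forecast of 2.50 Å for N7-C2 came out 0.09 Å too long, which counts as a hit. On the character of the saddle point, the blind forecast that the transition state would be early holds: this is an early transition state. On the height of the climb, the blind forecast of 15.0 kcal/mol for the barrier in electronic energy above the complex of the two partners at ωB97M-V/def2-TZVP//B3LYP-D3(BJ)/def2-SVP in the gas phase came out 2.2 kcal/mol too low.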